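The structure to read is `O=C(O)c1cc(OCc2ccccc2)c(C(c2ccccc2)=[O:5])[c:3]([NH:7][C:8](=[O:1])[C:4](F)(F)F)[cH:2]1`. From the carboxylic acid at the far end of the central benzene ring, the path runs past a ring hydrogen to the carbon bearing the benzyloxy group, then to the carbon bearing the benzoyl group, whose carbonyl oxygen is O5. Next along the ring comes C3, flanked by that benzoyl carbon and by C2, the ring carbon with a hydrogen that leads back to the acid-bearing carbon. C3 holds N7, which bears H7 and the acyl carbon C8, and C8 carries the carbonyl oxygen O1 and C4, the carbon of the trifluoromethyl group. Here the walk stops, at C8-N7, the moving part. The motion is a turn around the bond from carbon to nitrogen of an N-aryl amide. In the starting form C3 stands on the side of O1, and in the final form H7 does. OrbMol v2 (a neural network potential) produced both geometries and energies.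

A forecast was made beforehand from the drawing, the kind of step and a note on the starting form, with no number in view. The forecaster took the start for the usual extended amide, with H7 reaching toward the benzoyl oxygen O5 in a hydrogen bond and the hydrogen on C2 resting near O1 in a weak attractive contact. Turning about C8-N7 was seen to break the overlap between the nitrogen lone pair and the carbonyl, and the trifluoromethyl group at C8 was thought to strengthen that overlap beyond what an ordinary acetyl amide offered. Against this the forecaster set the aryl group, which competed for the lone pair and was expected to lower the barrier a little, while the hydrogen bond from H7 was judged to enrich nitrogen in the planar form and its partial strain to raise the saddle point somewhat. In the final form the fluorines were expected to press on the hydrogen at C2 and the crowded ring, forcing a twist that weakened the bond to O5 and lost the contact with O1, which left that form clearly uphill. At the transition state nitrogen was expected to pyramidalize and C8-N7 to approach a single bond.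

Barriers count from the first minimum, in gas-phase electronic energy. The path passes over a saddle point 20.6 kcal/mol above the start. The barrier is that of a single initial conformer. For the barrier the forecast was 17.5 kcal/mol, 3.1 kcal/mol too low. Counted from the start, the final form is 5.2 kcal/mol higher, and the same profile gives 15.4 kcal/mol for the reverse step. The guess for the end minus the start, 7.0 kcal/mol, turned out 1.8 kcal/mol too high. OrbMol v2 approximates ωB97M-V in def2-TZVPD.

The amide unit comes next, read point by point. C8-N7 is 1.44 Å at the top of the barrier, against 1.35 Å in the starting form and 1.36 Å in the final form. For the axis at the transition state the forecast was 1.43 Å, 0.01 Å too short. The sum of the three bond angles at N7 reads about 340° at the top of the barrier, against 360° in the starting form and 359° in the final form. The dihedral angle O1-C8-N7-H7 runs from about 180° through 54° at the top of the barrier to about -10°, and the torsion angle O1-C8-N7-C3 reads -76° at the top of the barrier, against about 0° in the starting form and about 180° in the final form. At the top of the barrier both groups on N7 lean toward O1, one on each face of the carbonyl plane. C8-O1 goes from 1.21 Å through 1.19 Å at the top of the barrier to 1.20 Å, while C8-C4 is 1.55 Å at all three points. The contact with the benzoyl oxygen and the ring come last. In the starting form H7···O5 is 1.9 Å, at the top of the barrier 3.9 Å, in the final form 2.3 Å. C3-N7 turns as well on the way, and the tilt about C3-N7, counted from flat, goes from about 25° in the starting form to about 40° at the top of the barrier and to about 65° in the final form. Just one of the two paths over the top was computed.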